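On seeing `CC(=O)/[C:9](=[N:5]/[CH:6]=O)[CH3:4]`, the forecaster pictured a cyclic shift of three electron pairs that would expel `[H][H]` and leave `[CH2:4]=[C:9]([N:5]=[C:6]=O)C(C)=O`. The drawn structures show what has to happen. The methyl carbon C4 carries H4 and is joined to C9. C9 is doubly bonded to N5, and N5 is joined to the formyl carbon C6, which carries H6. The bonds C4-H4 and C6-H6 break, and H6-H4 forms. C4-C9 rises to a double bond, C9-N5 drops to a single bond, and C6-N5 rises to a double bond. The reacting atoms H4, C4, C9, N5, C6 and H6 make up a ring of six atoms at the transition state.

The forecaster reasoned that losing a hydrogen molecule in this way should be costly, since two strong bonds from carbon to hydrogen would have to be weakened before the new bond between the hydrogens gives anything back. It reasoned that the two hydrogens would start out apart and poorly placed for overlap. The forecaster thought that the acetyl group on C9 and the nitrogen might ease the climb somewhat. The forecaster judged the reaction to be uphill, so the transition state was expected to look like the products. The breaking bond C4-H4 was therefore expected to be strongly stretched, and the forming bond H6-H4 was expected to stand close to its final length. From this the forecaster concluded that the transition state would be late.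

The geometry comes before the energy. In the optimised saddle point the contact between the two hydrogens appears as an H6-H4 distance of 0.97 Å at the transition state, against an H6-H4 distance of 0.76 Å at the product end of the path. The blind forecast of 0.98 Å for H6-H4 at the transition state came out 0.01 Å too long, which counts as a hit. The methyl bond starts from a C4-H4 distance of 1.10 Å at the reactant end of the path and the saddle point has a C4-H4 distance of 1.53 Å at the transition state. For this bond, the forecast of 1.48 Å for C4-H4 came out 0.05 Å too short, which counts as a hit. On the formyl side, C4-H4 at the transition state, 1.53 Å, and C6-H6, 1.51 Å, are about the same.

For the height of the saddle point a convention is needed: barriers are counted from the minimum at the reactant end of the path; unless something else is named they are given in electronic energy, in the gas phase, at ωB97M-V/def2-TZVP//B3LYP-D3(BJ)/def2-SVP. The calculation finds a 20.8 kcal/mol reaction energy in electronic energy between the minima at the two ends of the path at ωB97M-V/def2-TZVP//B3LYP-D3(BJ)/def2-SVP in the gas phase. The climb itself comes out as a 56.0 kcal/mol barrier in electronic energy above the minimum at the reactant end of the path at ωB97M-V/def2-TZVP//B3LYP-D3(BJ)/def2-SVP in the gas phase. On the energy, the blind forecast of 62.0 kcal/mol for the barrier in electronic energy above the minimum at the reactant end of the path at ωB97M-V/def2-TZVP//B3LYP-D3(BJ)/def2-SVP in the gas phase came out 6.0 kcal/mol too high.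

What remains is the place of the saddle point along the path, which is read from bond orders; the charges are IAO charges and the bond orders are of Wiberg's kind, in the IAO basis, at B3LYP-D3(BJ)/def2-SVP. In these terms H6-H4 has covered 48% of the way to its product bond order at the transition state, and C4-H4 has covered 61% of the way to its product bond order. For the formyl bond, C6-H6 has covered 58% of the way to its product bond order. On average the three forming and breaking bonds stand at 56% of their change in bond order. The blind forecast that the transition state would be late does not hold: the transition state is central.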